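Here is what a forecaster saw, and I want you to see it too: `COC(=O)[C:1]1=[CH:7][C@@H:11]2[O:9][C:8](=O)[C@H:4]1[C:5](C(C)=O)=[CH:10]2>>COC(=O)[c:1]1[cH:7][cH:11][cH:10][c:5](C(C)=O)[cH:4]1.O=[C:8]=[O:9]`. The forecaster thought at once that the bridge of C8 and O9 would leave as carbon dioxide, while the six remaining carbons would become a benzene ring. The step drawn here, read from left to right, is a retro-Diels-Alder loss of carbon dioxide from the bicyclic adduct of a 2-pyrone and an alkyne.

What can you read off the drawing? The reactant holds a ring of six carbons with two double bonds. Those double bonds are C1-C7 and C5-C10. C4 is bonded to C1, C5 and C8. C1 carries the ester group and C5 carries the acetyl group. C11 carries O9, and O9 is bonded to C8, the carbonyl carbon of the bridge. Two bonds break, C4-C8 and C11-O9.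

Which of the two should stretch the further? The forecaster reasoned, mistakenly, that charge building up on C4 would spread through the neighbouring double bonds toward both carbonyl groups; in fact those bonds would carry it to C7 and C10, not into the groups on C1 and C5. On that premise, the cleavage of C4-C8 should be favoured. The forecaster judged C11-O9 to be the weaker single bond, and that bond should stretch appreciably too. With both groups taken to be pulling on the C4 side in that way, the carbon-carbon bond was expected to be the longer of the two at the saddle point.

And the look of the transition state? The forecaster pictured it as central in bond terms. How high should the climb be? The forecaster argued that a benzene ring and a very stable small molecule would give a very large driving force, and that this should keep the barrier down. The forecaster also guessed a figure for each length and for the barrier.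

That is all the drawing can offer, so now you turn to the calculation. One convention comes in here: energies are given in free energy (low modes after Grimme, 1 M) at ωB97M-V/def2-TZVP//B3LYP-D3(BJ)/def2-SVP in the gas phase, unless something else is named, and a barrier is counted from the reactant at its lowest located minimum. Begin with the two ends of the step, where you meet a reaction energy of -56.7 kcal/mol in free energy (low modes after Grimme, 1 M) between the separate, relaxed molecules of the two sides at ωB97M-V/def2-TZVP//B3LYP-D3(BJ)/def2-SVP in the gas phase.

How many stages does the path have? The path has a single stage. How high is the climb? The calculation arrives at a barrier in free energy (low modes after Grimme, 1 M) above the reactant at its lowest located minimum at ωB97M-V/def2-TZVP//B3LYP-D3(BJ)/def2-SVP in the gas phase that comes to 18.9 kcal/mol. The blind forecast of 24.0 kcal/mol for the barrier in free energy (low modes after Grimme, 1 M) above the reactant at its lowest located minimum at ωB97M-V/def2-TZVP//B3LYP-D3(BJ)/def2-SVP in the gas phase came out 5.1 kcal/mol too high.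

Turn now from energy to geometry. Take C4-C8: the optimised structures have a C4-C8 distance of 1.55 Å at the reactant end of the path and a C4-C8 distance of 1.74 Å at the transition state. The forecast of 2.25 Å for C4-C8 came out 0.51 Å too long. Next comes C11-O9, with a C11-O9 distance of 1.46 Å at the reactant end of the path and a C11-O9 distance of 1.92 Å at the transition state. The forecast of 2.05 Å for C11-O9 came out 0.13 Å too long, which counts as a hit. The guess that C4-C8 would be the longer of the two at the saddle point does not hold.

For the bonds themselves you need one last convention: by bond order is meant the Wiberg bond order in the IAO basis, by charge the IAO charge, at B3LYP-D3(BJ)/def2-SVP. Where do the two breaking bonds stand at the saddle point? The bond order of C4-C8 at the transition state, 0.66, is larger than that of C11-O9, 0.45. Counted as progress, C4-C8 stands at 28% of its change in bond order at the transition state, and C11-O9 stands at 50% of its change in bond order. At the transition state, C11-O9 is further along than C4-C8. For the pair, the calculation reports a synchronicity of 0.72 at the transition state.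

What about the ring around them? At C4 you find a C4-C1 bond order of 1.08 at the transition state and a C4-C5 bond order of 1.08. At C11 you find a C7-C11 bond order of 1.16 and a C11-C10 bond order of 1.18. The two bonds drawn double in the reactant show a C1-C7 bond order of 1.64 and a C5-C10 bond order of 1.63. In the departing bridge, the optimised structure has an O9-C8 bond order of 1.40.

Come back now to the look of the saddle point as a whole: on average the two breaking bonds stand at 39% of their change in bond order. The blind forecast that the transition state would be central does not hold: the transition state is early.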